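What sits on the reacting atoms, before any energy is asked for? Start with `CC/[CH:5]=[N+:3](/C)[CH2-:1]`. Its three-atom unit runs from C1 through N3 to C5. C1 is a bare methylene end with a formal negative charge, N3 bears the positive charge and a methyl group, and C5 carries an ethyl group. The partner is `C1CC1[C:8]#[CH:2]`, in which C2 is the terminal carbon with its hydrogen and C8 carries a cyclopropyl ring.

Each end of one molecule can meet either end of the other, so two pairings are open. The substituted carbon at unsubstituted carbon path is drawn as `CC/[CH:5]=[N+:3](/C)[CH2-:1].C1CC1[C:8]#[CH:2]>>CC[C@H:5]1[N:3](C)[CH2:1][C:8](C2CC2)=[CH:2]1`, with new bonds C5-C2 and C1-C8. The substituted carbon at substituted carbon path is drawn as `CC/[CH:5]=[N+:3](/C)[CH2-:1].C1CC1[C:8]#[CH:2]>>CC[C@@H:5]1[N:3](C)[CH2:1][CH:2]=[C:8]1C1CC1`, with new bonds C5-C8 and C1-C2. Two bonds form on each path. C5-N3 drops to a single bond, and each product is a five-membered ring holding N3 and a carbon-carbon double bond between C2 and C8.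

What could one expect from these drawings alone? The forecaster reasoned that the ethyl and cyclopropyl groups would press on each other in a bond between C5 and C8. It argued that the cyclopropyl group would act as a mild donor and leave the larger lobe of the acceptor orbital on C2, probably a mistake, since a donor on C8 tends to put that lobe on C8 itself. It thought that C5 would be the more nucleophilic end (probably another mistake, as that end is more likely the unsubstituted C1) and would bond readily to C2. It reasoned that C1 would then close onto C8 without trouble. The forecaster expected that the substituted carbon at unsubstituted carbon path would have the lower barrier.

The level is ωB97M-V/def2-TZVP//B3LYP-D3(BJ)/def2-SVP in the gas phase, the energies are given in electronic energy and a barrier is counted from the separated molecules, unless something else is named. On the two barriers, the blind forecast that the substituted carbon at unsubstituted carbon path would have the lower barrier does not hold: the barrier in electronic energy above the separated molecules at ωB97M-V/def2-TZVP//B3LYP-D3(BJ)/def2-SVP in the gas phase on the substituted carbon at substituted carbon path, 2.9 kcal/mol, and that on the substituted carbon at unsubstituted carbon path, 3.0 kcal/mol, are about the same.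

A pair of barriers says nothing yet about the structures behind them, so what do the two saddle points look like? At both transition states the reacting atoms form a ring of five atoms. How long are the new bonds at that moment? The optimised structure has 2.49 Å for C5-C2 and 2.53 Å for C1-C8 at the transition state of the substituted carbon at unsubstituted carbon path. Lengths alone leave open how far each bond has come, and that needs a definition of its own. For what comes next, bond orders are Wiberg bond orders in the IAO basis and charges are IAO charges, at B3LYP-D3(BJ)/def2-SVP. Does the gap between those two lengths mean that one bond has come farther than the other? C5-C2 and C1-C8 are about equally far along at the transition state of the substituted carbon at unsubstituted carbon path.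

The same two questions go to the other pairing. Its saddle point has 2.51 Å for C5-C8 and 2.50 Å for C1-C2 at the transition state of the substituted carbon at substituted carbon path. C1-C2 and C5-C8 are about equally far along at the transition state of the substituted carbon at substituted carbon path. And where do these structures lie between the two ends of the path? The transition state is early in both paths.

How far apart, then, do the barriers lie? The barrier in electronic energy above the separated molecules at ωB97M-V/def2-TZVP//B3LYP-D3(BJ)/def2-SVP in the gas phase of the substituted carbon at unsubstituted carbon path and that of the substituted carbon at substituted carbon path lie 0.1 kcal/mol apart, which counts as about the same. The substituted carbon at substituted carbon path and the substituted carbon at unsubstituted carbon path lie too close to name a winner.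

Could the electron distribution still tell the saddle points apart? Begin with the ends of the three-atom unit. The two paths are about the same in the charge on C5 and the charge on C1, all at the transition state. That leaves the two alkyne carbons. One saddle point carries -0.28 e on C2 at the transition state of the substituted carbon at unsubstituted carbon path and -0.07 e on C8. The other carries -0.28 e on C2 at the transition state of the substituted carbon at substituted carbon path and -0.07 e on C8.

What about the two rings, set against the starting molecules? The reaction energy in electronic energy between the separate, relaxed molecules of the two sides at ωB97M-V/def2-TZVP//B3LYP-D3(BJ)/def2-SVP in the gas phase on the substituted carbon at substituted carbon path, -85.5 kcal/mol, and that on the substituted carbon at unsubstituted carbon path, -85.4 kcal/mol, are about the same. One question remains for a sceptic: what does the geometry's own level say of the barriers? The barrier in electronic energy above the separated molecules at B3LYP-D3(BJ)/def2-SVP in the gas phase on the substituted carbon at substituted carbon path, 0.1 kcal/mol, and that on the substituted carbon at unsubstituted carbon path, 0.3 kcal/mol, are about the same.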